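Take the reactant, `C[S:3][O:1][CH2:8][C:4]#[C:5]c1ccccc1Cl`, and read off what sits on each reacting atom. S3 carries a methyl group and is bonded to O1. O1 is bonded to C8, a methylene carbon, and C8 is bonded to C4, one end of a triple bond. The other end of that triple bond, C5, carries a benzene ring with a chlorine on the ring carbon next to the point of attachment. Now turn to the product, `[CH2:8]=[C:4]=[C:5](c1ccccc1Cl)[S@@:3](C)=[O:1]`. S3 keeps its methyl group and O1, and it is now bonded to C5, which keeps the ring. C4 stands between two cumulated double bonds, and C8 is a methylene end.

Which bonds change? C5-S3 forms and C8-O1 breaks. C4-C8 rises to a double bond, O1-S3 rises to a double bond, and the triple bond C5-C4 becomes a double bond. At the transition state the reacting atoms form a ring of five atoms: S3, O1, C8, C4 and C5.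

What would you forecast from these drawings alone? Let us hear from a forecaster who had nothing else to go on. The forecaster reasoned that one transition state would carry the whole shift with no intermediate on the way. The forecaster argued that a weak sulfur-oxygen single bond would give way to a strong sulfoxide linkage. It concluded that the product should lie well below the reactant and that the transition state should therefore come early. The two main bond changes should also differ in timing within that single event. The forecaster thought that the alkyne end at C5 would be a poor acceptor until C8-O1 had begun to loosen. It inferred that C8-O1 would change before C5-S3. The forecaster also judged from shifts of this type what the barrier should be.

Before you walk the path from the reactant end to the product end, fix two conventions. Throughout, energies are given in electronic energy at B3LYP-D3(BJ)/def2-SVP in the gas phase, unless something else is named, and a barrier is counted from the minimum at the reactant end of the path. For the bonds, by bond order is meant the Wiberg bond order in the IAO basis.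

How do S3 and C5 stand to each other at the start of the stretch, and what does C8-O1 look like there? 1% into the stretch of the path in which the bonds change, the electronic energy at B3LYP-D3(BJ)/def2-SVP in the gas phase stands at 9.4 kcal/mol above the minimum at the reactant end of the path; C5-S3 is 2.88 Å long (bond order 0.03), C8-O1 is 1.47 Å long (0.89).

Next, go to the saddle point. Where does the transition state lie? The transition state comes at 43% of the stretch of the path in which the bonds change. The blind forecast that the transition state would be early does not hold: judged by how far the bond changes have come, the transition state is central.

How high is this point? The climb comes out as a barrier in electronic energy above the minimum at the reactant end of the path at B3LYP-D3(BJ)/def2-SVP in the gas phase that comes to 22.7 kcal/mol. Beside it stands a barrier in electronic energy above the minimum at the reactant end of the path at ωB97M-V/def2-TZVP//B3LYP-D3(BJ)/def2-SVP in the gas phase that comes to 23.8 kcal/mol. As for the height, the blind forecast of 22.0 kcal/mol for the barrier in electronic energy above the minimum at the reactant end of the path at B3LYP-D3(BJ)/def2-SVP in the gas phase was 0.7 kcal/mol too low, which counts as a hit.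

Now step just past the saddle point and look at the same two bonds again. 50% into the stretch of the path in which the bonds change, the electronic energy at B3LYP-D3(BJ)/def2-SVP in the gas phase stands at 22.2 kcal/mol above the minimum at the reactant end of the path; C5-S3 is 2.29 Å long (bond order 0.41), C8-O1 is 2.14 Å long (0.29).

Do the two bonds change together or one after the other? Take each in turn. C5-S3 reaches half of its change at 47% of the stretch of the path in which the bonds change. C8-O1 reaches half of its change at 37% of that stretch. On the sequence: the blind forecast that C8-O1 would change before C5-S3 along the path has the numbers leaning its way: they put C8-O1 ahead, though not by enough on every measure for a firm call.

And the course of the whole path, from one end to the other? The forecast that the path would run in one stage holds: the path runs in one stage.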